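For `C/[N+:6]([CH2-:2])=[CH:1]/C#N.CO[CH:8]=[CH2:4]>>CO[C@H:8]1[CH2:2][N:6](C)[C@@H:1](C#N)[CH2:4]1`, what has to happen to the atoms, and how high does a calculation put the barrier?

Two bonds have to be made, C1-C4 and C2-C8, and C4-C8 drops to a single bond. As drawn, from left to right, this step is a 1,3-dipolar cycloaddition of an azomethine ylide to an alkene. Let us take the two molecules in turn. The dipole `C/[N+:6]([CH2-:2])=[CH:1]/C#N` has N6 at its centre, and N6 bears a methyl group and the positive charge. On one side N6 is joined to C2, a methylene carbon with the negative charge. On the other side a double bond links N6 to C1, which carries one hydrogen and a cyano group. The alkene `CO[CH:8]=[CH2:4]` has C4 as its methylene end, while C8 carries one hydrogen and a methoxy group. The product `CO[C@H:8]1[CH2:2][N:6](C)[C@@H:1](C#N)[CH2:4]1` is a five-membered ring of C1, C4, C8, C2 and N6. In it N6 is neutral and holds three single bonds, C1 bears its cyano group beside the new bond to C4, and C8 bears its methoxy group beside the new bond to C2. Both C1 and C8 are drawn as stereocentres. The transition state of this step has the exo shape.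

Geometries from B3LYP-D3(BJ)/def2-SVP; on them electronic energies in the gas phase, barriers from the separated molecules. From B3LYP-D3(BJ)/def2-SVP to B3LYP-D3(BJ)/def2-TZVP this step's barrier goes from 3.5 kcal/mol to 7.4 kcal/mol: by +3.9 kcal/mol. Over 61 steps of the class, computed alike, that change has a median of +3.4 kcal/mol; its middle eight tenths run from +2.9 kcal/mol to +4.0 kcal/mol: this step lies inside that span. Take the barrier at B3LYP-D3(BJ)/def2-SVP of a next step computed alike and add the median of its class; the barrier at B3LYP-D3(BJ)/def2-TZVP should lie within 0.6 kcal/mol of that: it held in eight of ten or more of these steps. For this step the sum of 3.5 kcal/mol and the median is 6.9 kcal/mol; the barrier at B3LYP-D3(BJ)/def2-TZVP is 7.4 kcal/mol, 0.5 kcal/mol away, within the allowance; without the median the distance is 3.9 kcal/mol. This step is itself among the 61 steps counted.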